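`O=[CH:1][CH:7]1N[CH:9]=[CH:4]1`

Look at C1, C4, C7 and C9: which bonds have to be made and broken between them in `O=[CH:1][CH:7]1N[CH:9]=[CH:4]1>>O=[CH:1][CH:4]1[CH:9]2N[CH:7]21`? In this step, as in every member of its class, two carbon-carbon bonds form, a carbon-carbon bond breaks and a carbon-carbon double bond becomes a single bond; the members are steps that start from one molecule, all from a public data set and recomputed here. Of a structure only the changing bonds, and which of them have an atom in common, decide on membership; 10 non-hydrogen atoms is the largest member's size.

Now read the reactant with me. What is it? A ring of four atoms: C7, the nitrogen, C9 and C4, with a hydrogen on the nitrogen. C9 and C4 share the ring's double bond, and each of them bears one hydrogen. C7 is the saturated ring carbon; it holds one hydrogen and, outside the ring, the formyl group, whose carbon is C1. C1 bears a hydrogen and a double bond to oxygen. Which changes do you have to write down? C7-C9 forms, between the two carbons bonded to the nitrogen. C7-C1 breaks and C1-C4 forms. C9-C4 drops to a single bond. At the saddle point the reacting atoms C1, C4, C9 and C7 make up a ring of four atoms. And what do you have in the product? Two three-membered rings share the new bond C7-C9: one closes with the nitrogen, the other with C4. C4 now bears the formyl group and its hydrogen, while C7 and C9 each bear one hydrogen.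

One level throughout, B3LYP-D3(BJ)/def2-SVP, gas phase, geometries and harmonic frequencies included; in this class one molecule passes through the saddle point; each barrier is taken from the minimum at the reactant end of the path. A barrier with zero-point energy is the electronic barrier plus the change in the energy that vibrations retain at absolute zero. A correction of -1.7 kcal/mol leads from this step's barrier of 62.3 kcal/mol in electronic energy to 60.6 kcal/mol with zero-point energy. 257 of this class's steps give a median correction of -2.0 kcal/mol; their middle four fifths span -3.1 kcal/mol to -1.3 kcal/mol; the step told here lies inside that range. The rule to carry over: electronic barrier less 2.0 kcal/mol gives the barrier with zero-point energy, within 1.1 kcal/mol for at least four in five counted steps. On this step the rule predicts 60.3 kcal/mol, the calculation finds 60.6 kcal/mol, 0.3 kcal/mol away, inside the margin.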